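`N/[CH:6]=[N:3]\[CH:2]=[CH:4]/O`

Let us start with the groups on the board: an amino group sits on C6 and a hydroxyl group sits on C4, at the two ends of the chain in `N/[CH:6]=[N:3]\[CH:2]=[CH:4]/O>>N[CH:6]1[N:3]=[CH:2][CH:4]1O`. On the left, C6 is double-bonded to N3, N3 is joined to C2, and C2 is double-bonded to C4. On the right, the amino group is still on C6 and the hydroxyl group is still on C4, and those two carbons are now joined. C4-C6 is the new bond, and it closes a four-membered ring of C6, N3, C2 and C4. Around that ring, C4-C2 drops to a single bond, C2-N3 rises to a double bond and C6-N3 drops to a single bond.

At the saddle point the reacting atoms form a ring of four atoms. That saddle point and the minima on both sides are optimised at B3LYP-D3(BJ)/def2-SVP in the gas phase, and every other level here is a single point on those geometries. How high is the barrier for this step? How far does the number differ at B3LYP/def2-SVP, at M06-2X/def2-TZVP and at ωB97M-V/def2-TZVP? And what separates the two ends of the path at each of these levels?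

We need a convention at the board: energies are given in electronic energy at B3LYP-D3(BJ)/def2-SVP in the gas phase, unless something else is named, and a barrier is counted from the minimum at the reactant end of the path. We begin with the level that keeps the basis set of the geometry's own level. In electronic energy in the gas phase, the change from B3LYP-D3(BJ)/def2-SVP to B3LYP/def2-SVP//B3LYP-D3(BJ)/def2-SVP moves the barrier, counted from the minimum at the reactant end of the path, by 0.8 kcal/mol, which counts as about the same. Two levels remain, and they share a basis set. With the one, in electronic energy in the gas phase, the change from B3LYP-D3(BJ)/def2-SVP to M06-2X/def2-TZVP//B3LYP-D3(BJ)/def2-SVP moves the barrier, counted from the minimum at the reactant end of the path, by 0.6 kcal/mol, which counts as about the same. With the other, in electronic energy in the gas phase, the change from B3LYP-D3(BJ)/def2-SVP to ωB97M-V/def2-TZVP//B3LYP-D3(BJ)/def2-SVP lowers the barrier, counted from the minimum at the reactant end of the path, by 2.0 kcal/mol.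

Now we write up the heights themselves, in the same order of levels. On the geometries optimised at B3LYP-D3(BJ)/def2-SVP, the saddle point's and those of the minima on both sides, the barrier in electronic energy above the minimum at the reactant end of the path in the gas phase comes to 75.6 kcal/mol at B3LYP-D3(BJ)/def2-SVP, 76.4 kcal/mol at B3LYP/def2-SVP, 76.2 kcal/mol at M06-2X/def2-TZVP and 73.7 kcal/mol at ωB97M-V/def2-TZVP.

Our last question concerns the two ends of the path, the open chain and the four-membered ring. For the geometry's own level the calculation has a reaction energy of 29.0 kcal/mol in electronic energy between the minima at the two ends of the path at B3LYP-D3(BJ)/def2-SVP in the gas phase. Next to that we write a reaction energy of 29.3 kcal/mol in electronic energy between the minima at the two ends of the path at B3LYP/def2-SVP//B3LYP-D3(BJ)/def2-SVP in the gas phase. Then comes a reaction energy of 23.4 kcal/mol in electronic energy between the minima at the two ends of the path at M06-2X/def2-TZVP//B3LYP-D3(BJ)/def2-SVP in the gas phase. We close the row with a reaction energy of 20.4 kcal/mol in electronic energy between the minima at the two ends of the path at ωB97M-V/def2-TZVP//B3LYP-D3(BJ)/def2-SVP in the gas phase.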